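`CC(C)(C)[C@H:6]1[CH:2]=[CH:1][CH2:4][O:3][C:7]1=O`

A tert-butyl group sits on C6 and a carbonyl oxygen on C7 in the reaction `CC(C)(C)[C@H:6]1[CH:2]=[CH:1][CH2:4][O:3][C:7]1=O>>CC(C)(C)/[CH:6]=[CH:2]/[CH:1]=[CH2:4].O=[C:7]=[O:3]`. As drawn, from left to right, this step is a retro-hetero-Diels-Alder loss of carbon dioxide from a 3,6-dihydro-2-pyranone to a diene. The reactant `CC(C)(C)[C@H:6]1[CH:2]=[CH:1][CH2:4][O:3][C:7]1=O` is a six-membered ring of five carbons and one oxygen. Going round it from C6, the atoms run C2, C1, C4, O3 and C7, and C7 closes back onto C6. C2 and C1 share the one carbon-carbon double bond of the ring, and each bears one hydrogen. C4 is a methylene carbon between C1 and the ring oxygen O3. O3 is bonded to C7, and with the carbonyl oxygen on C7 these atoms make up the ester group of the ring. C6 bears one hydrogen beside the tert-butyl group and is the one stereocentre of the reactant. The tert-butyl group is the only substituent on the ring carbons; the other carbons bear hydrogen or, at C7, the carbonyl oxygen.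

Two bonds tie the ester group into the ring, C6-C7 and C4-O3, and both break in this step. C6-C7 joins the carbon with the tert-butyl group to the carbonyl carbon; C4-O3 joins the methylene carbon to the ring oxygen. C7 leaves with its two oxygens as carbon dioxide, `O=[C:7]=[O:3]`, in which O3-C7 rises to a double bond. The four remaining ring carbons make up the open chain of the diene `[CH2:4]=[CH:1]/[CH:2]=[CH:6]/C(C)(C)C`: C6-C2 and C1-C4 each rise to a double bond, and C2-C1 drops to a single bond. The stereocentre is gone, the C6-C2 double bond is drawn trans, and C4 is the methylene end of the chain.

Geometries from B3LYP-D3(BJ)/def2-SVP; on them electronic energies in the gas phase, barriers from the reactant at its lowest located minimum. This step's barrier is 40.1 kcal/mol at B3LYP/def2-SVP and 40.6 kcal/mol at B3LYP-D3(BJ)/def2-SVP: it moves by +0.5 kcal/mol. In its class, 476 steps computed alike, the same change comes to -1.0 kcal/mol in the median and to between -1.7 kcal/mol and -0.1 kcal/mol in eight of ten: this step lies over the upper end of that span. What to allow for on a next step of this class computed alike: 0.9 kcal/mol around the barrier at B3LYP/def2-SVP with the class's median added, as in eight of ten or more of these steps. On this step itself 40.1 kcal/mol with the median added gives 39.1 kcal/mol, 1.5 kcal/mol from the 40.6 kcal/mol at B3LYP-D3(BJ)/def2-SVP: outside that allowance.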